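What sits at the reacting atoms? In the reaction as drawn, `Cn1cc[n:4]c1.C1CC[CH:3]([Br:7])C1>>Cn1cc[n+:4]([CH:3]2CCCC2)c1.[Br-:7]`, N4 is a ring nitrogen that bears no substituent, and a methyl group stands on the other ring nitrogen. C3 bears Br7 and one hydrogen, and two ring methylene groups stand beside it. Each partner is a ring of five atoms.

Which bonds change? N4-C3 forms and C3-Br7 breaks, and two neutral molecules become a cation and a bromide anion. The step drawn here, read from left to right, is a Menshutkin-type alkylation of an azine or azole at nitrogen by an alkyl halide.

How hard should this be? The forecaster reasoned that N4 would attack C3 well, with a lone pair at hand and electron density fed in from the methylated ring nitrogen. It reasoned that bromide would be a good leaving group. The forecaster thought that a secondary carbon would react more slowly than a primary one. It expected a barrier above that of a primary bromide with the same nitrogen.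

And how far should the step go? The forecaster thought that separating charge would cost a lot. It expected the continuum to stabilize the cation and especially the small bromide anion strongly. The forecaster reasoned that a secondary alkyl group would give a less stable product than a primary one. The forecaster concluded that the step should still release energy on balance.

The setting, unless another is named: electronic energy, ωB97M-V/def2-TZVP//B3LYP-D3(BJ)/ma-def2-SVP (with p functions on hydrogen), a conductor-like polarizable continuum model of acetonitrile, with a barrier measured from the separated molecules; the geometries were optimised in that medium too.

How high is the saddle point? The calculation arrives at a 16.5 kcal/mol barrier above the separated molecules, in electronic energy at ωB97M-V/def2-TZVP//B3LYP-D3(BJ)/ma-def2-SVP (with p functions on hydrogen) in a conductor-like polarizable continuum model of acetonitrile. The blind forecast of 25.0 kcal/mol for the barrier in electronic energy above the separated molecules at ωB97M-V/def2-TZVP//B3LYP-D3(BJ)/ma-def2-SVP (with p functions on hydrogen) in a conductor-like polarizable continuum model of acetonitrile proved 8.5 kcal/mol too high.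

From where does that count begin? The two partners can also meet first and form a complex, and the reactant end of the path then serves as the zero. The same saddle point then carries a 20.5 kcal/mol barrier above the complex of the two partners, in electronic energy at ωB97M-V/def2-TZVP//B3LYP-D3(BJ)/ma-def2-SVP (with p functions on hydrogen) in a conductor-like polarizable continuum model of acetonitrile.

The two zeros differ at the level of the geometries as well. Counted from the complex of the two partners the barrier in electronic energy at B3LYP-D3(BJ)/ma-def2-SVP (with p functions on hydrogen) in a conductor-like polarizable continuum model of acetonitrile is 4.9 kcal/mol higher than counted from the separated molecules. One caution: in a basis of this size each partner borrows the other's basis functions once the two are close, which lowers the complex and the transition state by a few kcal/mol against the separated molecules (basis-set superposition).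

The next question is what other levels make of the same structures.

With the saddle point and the minima on both sides kept as optimised at B3LYP-D3(BJ)/ma-def2-SVP (with p functions on hydrogen), the barrier in electronic energy above the separated molecules in a conductor-like polarizable continuum model of acetonitrile comes to 11.4 kcal/mol at B3LYP-D3(BJ)/ma-def2-SVP (with p functions on hydrogen), 17.6 kcal/mol at M06-2X/def2-TZVP, 16.2 kcal/mol at PBE0-D3(BJ)/def2-TZVP, 16.5 kcal/mol at ωB97X-D/def2-TZVP and 16.5 kcal/mol at ωB97M-V/def2-TZVP.

Where does the step lead? The path ends with a -22.4 kcal/mol reaction energy between the minima at the two ends of the path, in electronic energy at ωB97M-V/def2-TZVP//B3LYP-D3(BJ)/ma-def2-SVP (with p functions on hydrogen) in a conductor-like polarizable continuum model of acetonitrile. The level of the geometries gives a -26.0 kcal/mol reaction energy between the minima at the two ends of the path, in electronic energy at B3LYP-D3(BJ)/ma-def2-SVP (with p functions on hydrogen) in a conductor-like polarizable continuum model of acetonitrile. The separate molecules give a -21.9 kcal/mol reaction energy between the separate, relaxed molecules of the two sides, in electronic energy at ωB97M-V/def2-TZVP//B3LYP-D3(BJ)/ma-def2-SVP (with p functions on hydrogen) in a conductor-like polarizable continuum model of acetonitrile. The blind forecast of -6.0 kcal/mol for the reaction energy in electronic energy between the separate, relaxed molecules of the two sides at ωB97M-V/def2-TZVP//B3LYP-D3(BJ)/ma-def2-SVP (with p functions on hydrogen) in a conductor-like polarizable continuum model of acetonitrile proved 15.9 kcal/mol too high.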